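`N#CC[C:7]1=[C:8](C(F)(F)F)[C@@H:2]2CC[C@H:5]1[C:4]2=[O:1]`

What becomes of C2-C4 and C5-C4 in this step, and which bonds are made: `N#CC[C:7]1=[C:8](C(F)(F)F)[C@@H:2]2CC[C@H:5]1[C:4]2=[O:1]>>N#CC[C:7]1=[CH:5]CC[CH:2]=[C:8]1C(F)(F)F.[C-:4]#[O+:1]`?

The step drawn here, read from left to right, is a cheletropic loss of carbon monoxide from a cyclic ketone to a diene.

C2-C4 and C5-C4 break, and C4 departs with O1. On the left stands a single bicyclic ketone. Its carbonyl carbon C4, double-bonded to O1, forms a one-atom bridge between C2 and C5. Two other bridges link the same pair of carbons: one is a chain of two methylene groups, and the other runs through C8 and C7, which share a double bond. These two bridges, with C2 and C5, make up a six-membered ring. C8 is bonded to C2 and bears a trifluoromethyl group; C7 is bonded to C5 and bears a cyanomethyl group. C2 and C5 each carry one hydrogen and are drawn as stereocentres.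

On the right stand two molecules. One is carbon monoxide, made of C4 and O1 alone, with a formal negative charge on C4 and a formal positive charge on O1; C4-O1, a double bond in the ketone, is a triple bond here. The other is the six-membered ring, now a diene and free of its bridge. No pair of atoms is bonded in it that was unbonded in the ketone: what is made are second bonds between neighbours already joined. C2-C8 rises to a double bond, C7-C5 rises to a double bond, and C8-C7 drops to a single bond between them. Neither C2 nor C5 is a stereocentre in the diene.

The geometries come from B3LYP-D3(BJ)/def2-SVP and stay the same at both levels; by reaction energy is meant the difference between the separate, relaxed molecules of the two sides; the energies are electronic, in the gas phase. At B3LYP/def2-SVP this step's reaction energy is 5.2 kcal/mol; at B3LYP-D3(BJ)/def2-SVP it is 9.5 kcal/mol; that is a shift of +4.3 kcal/mol. Within the class, over 454 counted steps, the median shift is +3.7 kcal/mol, with eight of ten between +2.7 kcal/mol and +4.2 kcal/mol; this step is among those counted and lies over that span. For a further step in this class, the class's rule gives that step's reaction energy at B3LYP-D3(BJ)/def2-SVP as the one at B3LYP/def2-SVP plus 3.7 kcal/mol, give or take 1.0 kcal/mol (how far that span reaches from its median); the margin tells how well the one level can stand in for the other in this class, not how accurate either is. This step by the rule: 5.2 kcal/mol plus 3.7 kcal/mol comes to 8.9 kcal/mol; the value computed at B3LYP-D3(BJ)/def2-SVP is 9.5 kcal/mol; the difference, 0.6 kcal/mol, is inside the margin; since the margin is the span's longer side, a step beyond the end nearer the median can still lie inside it.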